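Two reactions to keep apart: `CC(C)/[CH:7]=[S+:1]/[O-:5].COC[C:8](C)=[CH2:6]>>COC[C@:8]1(C)[C@@H:7](C(C)C)[S:1][O:5][CH2:6]1` and `CC(C)/[CH:7]=[S+:1]/[O-:5].C[C:8](C1CC1)=[CH2:6]>>CC(C)[C@@H:7]1[S:1][O:5][CH2:6][C@@:8]1(C)C1CC1`. The two reactions shown share their class: either one, taken from left to right as drawn, is a 1,3-dipolar cycloaddition of a sulfine (a thiocarbonyl oxide) to an alkene.

One thing changes between the two drawings: the group on C8, methoxymethyl in the methoxymethyl member, cyclopropyl in the cyclopropyl member. The methoxymethyl group is bonded to C8 through its methylene carbon, the cyclopropyl group through one of its three ring carbons. Left-hand side, both members: the sulfine, with C7 double-bonded to S1, S1 carrying O5, a formal plus on S1, a formal minus on O5, and an isopropyl group on C7; beside it the alkene, C8 double-bonded to the methylene end C6, with a methyl group also on C8. Right-hand side, both members: one saturated ring of five atoms, running C7, S1, O5, C6, C8 and back to C7, free of formal charges. Two bonds form: C7-C8 and O5-C6. C7-S1 drops to a single bond, and C8-C6 drops to a single bond. The changed group stands directly on C8 on both sides: an alkene carbon on the left, and on the right a ring carbon bonded to C7 and C6.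

At neither level is a structure relaxed again: reactants and products stand as optimised at B3LYP-D3(BJ)/def2-SVP; one definition serves both members: right-hand side less left-hand side, taken between the separate, relaxed molecules of the two sides; the four reaction energies are electronic energies, computed for the gas phase; lower means more negative or less positive, and a lower member is named only where the two differ by more than 1.0 kcal/mol. The methoxymethyl member has a reaction energy of -43.0 kcal/mol at B3LYP-D3(BJ)/def2-SVP, the cyclopropyl member one of -40.1 kcal/mol; the methoxymethyl member's reaction energy is the lower of the two, by 2.9 kcal/mol. Taken at ωB97M-V/def2-TZVP, the reaction energy is -33.7 kcal/mol in the methoxymethyl member's case and -32.1 kcal/mol in the cyclopropyl member's: the methoxymethyl member is lower in reaction energy by 1.6 kcal/mol. On paper, the cyclopropyl member's reaction forwards and the methoxymethyl member's backwards add up to an exchange, whose energy is the cyclopropyl member's reaction energy less the methoxymethyl member's. The shifts from B3LYP-D3(BJ)/def2-SVP to ωB97M-V/def2-TZVP are +9.3 kcal/mol (the methoxymethyl member) and +8.0 kcal/mol (the cyclopropyl member); the difference between the two changes by 1.3 kcal/mol, from +2.9 kcal/mol to +1.6 kcal/mol. For 480 pairs from 376 reactions of the class, one reaction energy shifts by 8.2 kcal/mol and a pair's difference by 0.8 kcal/mol (median sizes); in eight pairs out of ten the difference changes by 1.7 kcal/mol at most; for the 374 pairs that can be ranked at B3LYP-D3(BJ)/def2-SVP, the ranking at ωB97M-V/def2-TZVP is the same in 318, reversed in 3 and too close to call in 53; this pair is part of that count. If the pair is a new one of this class, the difference at B3LYP-D3(BJ)/def2-SVP serves as the estimate at ωB97M-V/def2-TZVP, to within 1.7 kcal/mol eight times out of ten; the ranking is kept in 318 of 374 ranked pairs; the 0.8 kcal/mol of a difference compares with 8.2 kcal/mol for a reaction energy on its own: at least double; what is measured is the change of level, not the error of either level. For this pair the rule is off by 1.3 kcal/mol, a miss within the 1.7 kcal/mol that covers eight pairs in ten; the ranking is the same both times: the methoxymethyl member lies lower at B3LYP-D3(BJ)/def2-SVP and at ωB97M-V/def2-TZVP.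

How often such an estimate holds was counted on some computed cases of the class; for further cases it may hold less often.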